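Question: for the rearrangement `C/[C:4](N)=[N:7]/C[CH:3](C)[CH:8]=O>>C[C:4](N)([N:7]1C[CH:3]1C)[CH:8]=O`, how high is the barrier, how long are the changing bonds at the transition state, and what does that transition state look like?

The forecaster could see the two drawn structures, the list of bonds that change, and the level and medium of the calculation; it could see no number from the calculation itself. The structures are these. The reactant `C/[C:4](N)=[N:7]/C[CH:3](C)[CH:8]=O` is an open chain. In it C4 carries a methyl group and an amino group and is doubly bonded to N7. A methylene group joins N7 to C3, and C3 carries a methyl group and the formyl carbon C8. The product `C[C:4](N)([N:7]1C[CH:3]1C)[CH:8]=O` holds a ring of three atoms made of N7, the methylene carbon and C3. Between the two drawings C4-C8 forms, C3-N7 forms and C3-C8 breaks. C4-N7 drops to a single bond. The four reacting atoms make up a ring of four atoms at the transition state.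

The forecaster reasoned that a carbon-carbon single bond to a carbonyl group would have to be given up while a three-membered ring closes and the conjugation of the amidine unit is destroyed. It reasoned that the formyl carbon would have to bridge its old and its new carbon partner, and that C3 would have to accept the nitrogen lone pair while its bond to C8 was only partly broken. From this the forecaster expected a very high barrier of the sort it associated with carbon-group migrations joined to the closing of a small ring. The forecaster expected the product to be destabilised, and it concluded that the step should cost energy and that the transition state should be late. For the geometry it expected the ring-closing contact C3-N7 to be fairly advanced, and it expected C3-C8 to be stretched beyond a normal single bond but not severed.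

Now the calculated geometry. The saddle point shows C4-C8 at 1.75 Å and C3-N7 at 1.98 Å and C3-C8 at 1.98 Å at the transition state. For what follows on bonding, the bond orders are of Wiberg's kind, in the IAO basis and the charges are IAO charges, at B3LYP-D3(BJ)/def2-SVP on the data set's geometries. On how far each of the three bonds has changed: C4-C8 has made 66% of its change in bond order at the transition state, C3-N7 has made 29% of its change in bond order, and C3-C8 has made 48% of its change in bond order. For the set as a whole, the three forming and breaking bonds have made 48% of their change in bond order on average. The fourth bond of the ring appears as C4-N7 with a bond order of 1.15.

For the energies, energies are given in electronic energy at B3LYP-D3/TZVP in the gas phase, unless something else is named, and a barrier is counted from the reactant as the data set optimised it on its own. The energies are the RGD1 data set's own, at B3LYP-D3/TZVP; the set assigned the saddle point to this reaction with a trained classifier and reports no path followed from it at a DFT level; bond orders and charges are ours, at B3LYP-D3(BJ)/def2-SVP on the data set's geometries. The calculation gives a 97.7 kcal/mol barrier in electronic energy at B3LYP-D3/TZVP in the gas phase (above the reactant as the data set optimised it on its own). Between the two sides it gives a 32.5 kcal/mol reaction energy in electronic energy at B3LYP-D3/TZVP in the gas phase (between the molecules of the two sides, each as the data set optimised it on its own). For the back reaction it gives a reverse barrier of 65.1 kcal/mol in electronic energy at B3LYP-D3/TZVP in the gas phase (above the product as the data set optimised it on its own).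

The verdicts, item by item. On the ring-closing bond: the blind forecast of 2.00 Å for C3-N7 at the transition state is 0.02 Å longer than the calculated value and counts as a hit. On the breaking bond: the forecast of 2.10 Å for C3-C8 is 0.12 Å longer than the calculated value and counts as a hit. On the position of the transition state: the blind forecast that the transition state would be late does not hold: the transition state is central. On the barrier: the blind forecast of 60.0 kcal/mol for the barrier in electronic energy at B3LYP-D3/TZVP in the gas phase (above the reactant as the data set optimised it on its own) lies 37.7 kcal/mol under the calculated value.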